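`CCc1ccc[n:6][c:5]1[N:1]=[N+:3]=[N-:9]`

We have on the board a six-membered ring with one ring nitrogen, N6, and beside it C5, which carries the azide chain through N1; the carbon on the other side of C5 bears the ethyl group: `CCc1ccc[n:6][c:5]1[N:1]=[N+:3]=[N-:9]>>CCc1ccc[n:6]2[c:5]1[n:1][n:3][n:9]2`. The step drawn here, read from left to right, is an azide-tetrazole ring closure. The chain runs N1, N3, N9, and as drawn N3 carries the formal positive charge and the terminal atom N9 the formal negative one. The new bond is N6-N9, which joins the ring nitrogen to the end of the chain. No bond breaks in the drawing. The product as drawn has a five-membered ring with four nitrogens and one carbon, fused to the six-membered ring.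

That leaves us with several open questions. How long is N6-N9 at the saddle point, and how far has it come? What is happening in C5-N1 and N3-N9, which stay bonded throughout? How does the charge move at the two ends of the new bond?

Let us start with the geometry. The optimised saddle point has N6-N9 at 2.00 Å at the transition state, and we can set beside that N6-N9 at 1.35 Å at the product end of the path. The charges are IAO charges and the bond orders are of Wiberg's kind, in the IAO basis, at B3LYP-D3(BJ)/def2-SVP. At the saddle point we read a bond order of 0.43 for N6-N9 at the transition state, a bond order of 1.16 for C5-N1 and a bond order of 2.10 for N3-N9. N6-N9 stands at 35% of its change in bond order, and this is an early transition state. The path runs in one stage.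

Now the charges. The ring nitrogen appears as N6 with a charge of -0.31 e at the reactant end of the path, and then as N6 with a charge of -0.18 e at the transition state. At the other end of the new bond we find N9 with a charge of -0.13 e at the reactant end of the path, and then N9 with a charge of -0.07 e at the transition state.

How high is the climb to this point? The level is ωB97M-V/def2-TZVP//B3LYP-D3(BJ)/def2-SVP in the gas phase and the energies are given in electronic energy, unless something else is named; a barrier is counted from the reactant at its lowest located minimum. Does the height depend on the functional and basis set we choose? With the saddle point and the minima on both sides kept as optimised at B3LYP-D3(BJ)/def2-SVP, the barrier in electronic energy above the reactant at its lowest located minimum in the gas phase comes to 19.5 kcal/mol at B3LYP-D3(BJ)/def2-SVP, 20.3 kcal/mol at M06-2X/6-31G(d), 20.1 kcal/mol at ωB97X-D/6-311+G(d,p), 20.9 kcal/mol at ωB97X-D/def2-TZVP and 19.3 kcal/mol at ωB97M-V/def2-TZVP. What does a continuum around the molecule do? Going from the gas phase to the SMD (solvation model based on density) continuum model of acetonitrile at B3LYP-D3(BJ)/def2-SVP, in electronic energy, lowers the barrier, counted from the reactant at its lowest located minimum, by 1.7 kcal/mol. Where does the step end? The calculation closes it with a reaction energy in electronic energy between the separate, relaxed molecules of the two sides at ωB97M-V/def2-TZVP//B3LYP-D3(BJ)/def2-SVP in the gas phase that comes to -6.1 kcal/mol.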